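`CO[C@@H]1[C@@H](C)[C@H:9]2[N:7]=[N:6][C@:2]1(COC(C)=O)[N:3]=[N:5]2`

C2 carries the acetoxymethyl group, and its ring neighbour carries the methoxy group. C9 carries a single hydrogen, and its ring neighbour carries the methyl group. Three bridges run between C2 and C9: N3 and N5, N6 and N7, and the two carbons with the methoxy and methyl groups. Each nitrogen bridge is drawn with a nitrogen-nitrogen double bond. The whole step, as drawn, is `CO[C@@H]1[C@@H](C)[C@H:9]2[N:7]=[N:6][C@:2]1(COC(C)=O)[N:3]=[N:5]2>>CO[C@@H]1[C@@H](C)[CH:9]=[N:7][N:6]=[C:2]1COC(C)=O.[N:5]#[N:3]`.

As drawn, from left to right, this step is a retro-Diels-Alder loss of dinitrogen from the bridged adduct of an azine and an alkene or allene.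

From the drawing, C2-N3 breaks and N5-C9 breaks, so the bridge of N3 and N5 leaves as a free molecule. N3-N5 ends as the triple bond of that molecule. In the remaining ring, C2-N6 rises to a double bond, C9-N7 rises to a double bond, and N7-N6 drops to a single bond. The product ring has six atoms: C2, N6, N7, C9 and the two carbons with the methoxy and methyl groups. The acetoxymethyl group stays on C2.

Anyone planning to make this cage has two questions. How high is the climb to lose dinitrogen? And how far does that number differ from one level of theory to the next?

The saddle point and the minima on both sides were optimised at B3LYP-D3(BJ)/def2-SVP, and each other level here is a single point on those structures. The setting, unless another is named: electronic energy, B3LYP-D3(BJ)/def2-SVP, the gas phase, with a barrier measured from the reactant at its lowest located minimum.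

Begin with the level of the optimisation, where the step costs a barrier that comes to 8.6 kcal/mol above the reactant at its lowest located minimum, in electronic energy at B3LYP-D3(BJ)/def2-SVP in the gas phase. The first single point gives a barrier that comes to 8.3 kcal/mol above the reactant at its lowest located minimum, in electronic energy at B3LYP/def2-SVP//B3LYP-D3(BJ)/def2-SVP in the gas phase. The second puts the step at a barrier that comes to 11.8 kcal/mol above the reactant at its lowest located minimum, in electronic energy at PBE0-D3(BJ)/def2-SVP//B3LYP-D3(BJ)/def2-SVP in the gas phase. The third, on a different basis set, comes out with a barrier that comes to 10.9 kcal/mol above the reactant at its lowest located minimum, in electronic energy at ωB97M-V/def2-TZVP//B3LYP-D3(BJ)/def2-SVP in the gas phase.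

What is the whole step worth, from the cage to the six-membered ring plus free dinitrogen? The level of the optimisation has a reaction energy that comes to -31.8 kcal/mol between the separate, relaxed molecules of the two sides, in electronic energy at B3LYP-D3(BJ)/def2-SVP in the gas phase. The first single point has a reaction energy that comes to -36.6 kcal/mol between the separate, relaxed molecules of the two sides, in electronic energy at B3LYP/def2-SVP//B3LYP-D3(BJ)/def2-SVP in the gas phase. The second shows a reaction energy that comes to -23.2 kcal/mol between the separate, relaxed molecules of the two sides, in electronic energy at PBE0-D3(BJ)/def2-SVP//B3LYP-D3(BJ)/def2-SVP in the gas phase. The third shows a reaction energy that comes to -35.4 kcal/mol between the separate, relaxed molecules of the two sides, in electronic energy at ωB97M-V/def2-TZVP//B3LYP-D3(BJ)/def2-SVP in the gas phase.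

Now back to the barrier, one level at a time. Set against B3LYP-D3(BJ)/def2-SVP, B3LYP/def2-SVP//B3LYP-D3(BJ)/def2-SVP moves the barrier, counted from the reactant at its lowest located minimum, by 0.3 kcal/mol: the two values count as about the same; both barriers are in electronic energy in the gas phase. Next, set against B3LYP-D3(BJ)/def2-SVP, PBE0-D3(BJ)/def2-SVP//B3LYP-D3(BJ)/def2-SVP raises the barrier, counted from the reactant at its lowest located minimum, by 3.2 kcal/mol; both barriers are in electronic energy in the gas phase. Last, set against B3LYP-D3(BJ)/def2-SVP, ωB97M-V/def2-TZVP//B3LYP-D3(BJ)/def2-SVP raises the barrier, counted from the reactant at its lowest located minimum, by 2.3 kcal/mol; both barriers are in electronic energy in the gas phase.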